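`[Rh+2:1]<-1<-2<-3<-4(<-[c]5(C)[c]4(C)[c-]3([c]2(C)[c]51C)C)([O:6]C(=[O:2])C)<-[n:4]1c(C(=O)[NH:7]c2n[nH]nn2)cc(C)cc1-c1[cH:5]c(ccc1)OC`

The organic partner is a substituted pyridine bound to Rh1 through its ring nitrogen N4, and your question was what becomes of the aryl ring on its flank. Here is the step: `[Rh+2:1]<-1<-2<-3<-4(<-[c]5(C)[c]4(C)[c-]3([c]2(C)[c]51C)C)([O:6]C(=[O:2])C)<-[n:4]1c(C(=O)[NH:7]c2n[nH]nn2)cc(C)cc1-c1[cH:5]c(ccc1)OC>>[Rh+2:1]<-1<-2<-3<-4<-5(<-[O:6]=C([OH:2])C)(<-[c]6(C)[c]5([c]2([c]4(C)[c-]63C)C)C)[c:5]2c(cccc2OC)-c2cc(C)cc(C(=O)[NH:7]c3nn[nH]n3)[n:4]12`. At the start Rh1 carries pentamethylcyclopentadienyl and acetate. A neural network potential named OrbMol v2 provided both energies and geometries.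

Read the pyridine first. On the carbon at one side of N4 sits an amide, and the amide nitrogen carries H7 and a tetrazole ring. On the carbon at the other side of N4 sits the aryl ring, and a methyl group stands opposite N4. On the aryl ring, C5 carries H5 and lies between the carbon joined to the pyridine and the carbon carrying a methoxy group. The acetate is attached to Rh1 by O6 alone, with O2 pointing away from the metal. What happens here is a carbon-hydrogen cleavage at rhodium in which a bound carboxylate takes the hydrogen. In the drawing Rh1-C5 and H5-O2 form while C5-H5 breaks. After the step, a new ring runs through Rh1, N4 and C5, and acetic acid stays on Rh1 through O6.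

The drawing leaves some matters open. What charge does the system carry? The system is a singly charged cation, computed without a counterion. Where does C5 sit before the hydrogen starts to move? It is not drawn, but at the start C5 is in contact with Rh1.

Now follow the shape through the three points. How does the metal approach the carbon? Rh1-C5 is 2.55 Å at the outset, 2.17 Å at the top and 2.03 Å at the finish. How far has the hydrogen travelled by the top? C5-H5 goes from 1.09 Å at the outset to 1.31 Å at the top, and H5-O2 goes from 1.32 Å at the top to 0.99 Å at the finish. What path does it take between carbon and oxygen? At the top the angle C5-H5-O2 comes to 171°, and the angle O6-Rh1-C5 measures 95° at the top. What do the atoms already on the metal do meanwhile? At the top Rh1-O6 measures 2.13 Å; it is 2.08 Å at the outset and 2.18 Å at the finish. Rh1-N4 runs from 2.22 Å through 2.17 Å at the top to 2.17 Å. And what about H7 on the amide, which sits near the acetate? The contact H7···O2 is 1.7 Å at the outset, 3.4 Å at the top and 3.5 Å at the finish. The contact H7···O6 passes from 2.6 Å through 1.8 Å at the top to 2.0 Å.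

Last come the energies. OrbMol v2 approximates ωB97M-V/def2-TZVPD, and a small network taught at this level on similar steps corrected its electronic energies. Zero-point energy is not part of the electronic energies, and a hydrogen moves in this step. Counting starts at the starting minimum, with gas-phase electronic energy. The step faces an 8.1 kcal/mol barrier. The barrier rests on one initial conformer. The barrier is counted from the form with one free carboxylate arm, not from the chelate. Counted from the start, the final form is 6.5 kcal/mol lower, and the profile gives 14.6 kcal/mol for the reverse step.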